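In `C=[CH:9]C.[H]/N=[CH:1]/[NH:3]O>>[H]/N=[CH:1]/[C:9](=C)C.O[NH2:3]`, C9-C1 forms, H9-N3 forms, C9-H9 breaks and N3-C1 breaks. The steps of one class all share one pattern of changing bonds between the same elements; in this step a carbon-carbon bond forms, a hydrogen-nitrogen bond forms, a carbon-hydrogen bond breaks and a carbon-nitrogen bond breaks; the members are steps that start from two molecules, taken from a public data set and computed anew. The class takes in which changing bonds share an atom and leaves out all else in a structure; in size the members go up to 10 non-hydrogen atoms. One reactant is propene, `C=[CH:9]C`: its central carbon, C9, carries H9, a methyl group and a double bond to a methylene end. The other reactant, `[H]/N=[CH:1]/[NH:3]O`, is a formamidine with a hydroxy group on one nitrogen. Its carbon, C1, bears one hydrogen, a double bond to an imine nitrogen that carries a hydrogen of its own, and a single bond to N3. N3 bears one hydrogen and the hydroxy group. Neither reactant holds a ring, and neither carries a formal charge. At the saddle point C9, C1, N3 and H9 form a ring of four atoms. In the products C9 bears C1 where it bore H9, and C1 bears C9 where it bore N3: the new carbon-carbon bond joins the two carbon skeletons in `[H]/N=[CH:1]/[C:9](=C)C`, an imine of methacrolein. N3 now bears the former H9 and is the nitrogen of hydroxylamine, `NO`, with two hydrogens and the hydroxy group. Counted from the separated molecules: electronic energies, gas phase, geometries from B3LYP-D3(BJ)/def2-SVP throughout. The barrier of this step: 76.6 kcal/mol at M06-2X/def2-TZVP; 76.7 kcal/mol at ωB97M-V/def2-TZVP; the move, +0.1 kcal/mol. The 130 steps of its class computed alike show 0.0 kcal/mol in the median for that change, eight of ten between -0.9 kcal/mol and +0.5 kcal/mol: this step lies inside that span. The class's median move is small, 0.0 kcal/mol, so it is the allowance that counts; the barrier at ωB97M-V/def2-TZVP of a next step computed alike is estimated by its barrier at M06-2X/def2-TZVP with the class's median added, give or take 0.9 kcal/mol: the sum lay that near in eight of ten or more of the steps counted. This step's own barriers, 76.6 kcal/mol at M06-2X/def2-TZVP and 76.7 kcal/mol at ωB97M-V/def2-TZVP, differ by 0.1 kcal/mol; the sum with the median, 76.6 kcal/mol, is 0.1 kcal/mol off, within the allowance. This step is one of the 130 steps counted.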